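`CO[C:7]1=[C:5](C)[CH2:8]C[CH2:9]1>>CO[C:7]1=[CH:9]C[CH:8]=[C:5]1C.[H][H]`

`CC(=O)O[C:7]1=[C:5](C)[CH2:8]C[CH2:9]1>>CC(=O)O[C:7]1=[CH:9]C[CH:8]=[C:5]1C.[H][H]`

Read from left to right, both reactions drawn here are of one class: each is a loss of dihydrogen from a five-membered ring (a 1,4-elimination across the ring).

The two structures differ at one position: the group on C7 is a methoxy group in the methoxy member and an acetoxy group in the acetoxy member. In each case that group is attached to the ring through its oxygen, which carries a methyl group in the methoxy member and an acetyl group in the acetoxy member. Each reactant is a cyclopentene whose ring double bond joins C7 to C5, and C5 bears a methyl group. The remaining ring atoms are three saturated carbons: C8 is attached to C5, C9 is attached to C7, and an unlabelled methylene links C8 and C9. In both reactions the bonds H8-C8 and C9-H9 break, and the new bond H8-H9 forms. C8-C5 rises to a double bond, C7-C9 rises to a double bond, and C5-C7 drops to a single bond. The varied group stands directly on C7, the atom shared by these last two ring bonds, and C7 is next to C9, which gives up H9. The products are dihydrogen and a cyclopentadiene that keeps the varied group on C7 and the methyl group on C5, with the unlabelled methylene as its saturated ring position.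

Each structure is the one optimised at B3LYP-D3(BJ)/def2-SVP, whatever the level of its energy; no lower barrier is named where the two lie within 1.0 kcal/mol; the kind of energy and the medium stay the same throughout: electronic energy, in the gas phase; for either member a barrier is the height above the reactant at its lowest located minimum.

The methoxy member comes to a barrier of 64.8 kcal/mol at M06-2X/def2-TZVP, the acetoxy member to one of 67.6 kcal/mol, a gap of 2.8 kcal/mol with the methoxy member as the lower.

At ωB97M-V/def2-TZVP one finds a barrier of 63.7 kcal/mol for the methoxy member and of 66.7 kcal/mol for the acetoxy member, a gap of 3.0 kcal/mol with the methoxy member as the lower.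

Going from M06-2X/def2-TZVP to ωB97M-V/def2-TZVP, the barrier of the methoxy member moves by -1.1 kcal/mol, that of the acetoxy member by -0.9 kcal/mol; taken as the acetoxy member's barrier less the methoxy member's, the gap is +2.8 kcal/mol at M06-2X/def2-TZVP and +3.0 kcal/mol at ωB97M-V/def2-TZVP, a move of 0.2 kcal/mol.

Taking the counted pairs of the class together, 245 pairs of 213 reactions, a single barrier moves by a median of 1.1 kcal/mol, the gap of a pair by a median of 0.1 kcal/mol, signs left aside; eight of ten gaps stay within 0.2 kcal/mol; among the 90 pairs with a called gap at M06-2X/def2-TZVP the order is the same at ωB97M-V/def2-TZVP for 78, the other way round for none and too close to call for 12; this pair is among those counted.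

Where a further pair of the class comes in, the gap at ωB97M-V/def2-TZVP is usually found within 0.2 kcal/mol of the gap at M06-2X/def2-TZVP; the barriers themselves move at least twice as far: 1.1 kcal/mol in the median against 0.1 kcal/mol; the 0.2 kcal/mol comes from the spread of the gaps' moves and says nothing of the error of either level.

The gap of this pair moves by 0.2 kcal/mol, which lies within the 0.2 kcal/mol that covers eight cases of ten; the methoxy member has the lower barrier at M06-2X/def2-TZVP and at ωB97M-V/def2-TZVP alike: the order holds.

How often such an estimate holds was counted on some computed cases of the class; for further cases it may hold less often.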